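`C/[C:8]([C:7](N)=[O:9])=[CH:4]\N`

What does one group on C4 do to the barrier of a ring closure in which C4 itself takes on a new bond? Look at the two reactants with me. The amino member is `C/[C:8]([C:7](N)=[O:9])=[CH:4]\N`, and the methyl member is `C/[CH:4]=[C:8](\C)[C:7](N)=[O:9]`. Everything apart from that one group is the same in both drawings. Where does the varied group sit? It sits directly on C4, an atom that takes on a bond.

Now read the change off the drawings, using the amino member: `C/[C:8]([C:7](N)=[O:9])=[CH:4]\N>>C[C:8]1=[C:7](N)[O:9][CH:4]1N`. The C4-O9 bond forms. C8-C4 drops to a single bond, C7-C8 rises to a double bond, and C7-O9 drops to a single bond. The product holds a ring of four atoms. How high is the barrier in each member? What does the saddle point show at C4 and at O9?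

You need a convention for the energies: unless something else is named, an energy here is an electronic energy at B3LYP-D3/TZVP in the gas phase, and a barrier is counted from the reactant as the data set optimised it on its own. The energies are the RGD1 data set's own, at B3LYP-D3/TZVP; the set assigned each saddle point to its reaction with a trained classifier and reports no path followed from any of them at a DFT level; bond orders and charges are ours, at B3LYP-D3(BJ)/def2-SVP on the data set's geometries. On the barriers, going from the methyl member to the amino member lowers the barrier in electronic energy at B3LYP-D3/TZVP in the gas phase (above the reactant as the data set optimised it on its own) by 12.4 kcal/mol, from 55.9 kcal/mol to 43.5 kcal/mol.

Now put the two saddle points side by side. A word on the quantities you are about to meet: bond orders are Wiberg bond orders in the IAO basis and charges are IAO charges, at B3LYP-D3(BJ)/def2-SVP on the data set's geometries. The group stands on C4. The bond to ask about is C4-O9. How far has it changed? In the calculation, the share of its change in bond order that C4-O9 has made at the transition state of the methyl member, 57%, and that at the transition state of the amino member, 55%, are about the same. On the position of the saddle point, the transition state is central in both members.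

What charge sits on the carbon that bears the group? The computed charges say that the charge on C4 at the transition state of the amino member, 0.18 e, is more positive than that at the transition state of the methyl member, 0.11 e. And on its partner in the new bond? There the charge on O9 at the transition state of the amino member, -0.53 e, is more negative than that at the transition state of the methyl member, -0.49 e.

What about the product side? For the two products, the reaction energy in electronic energy at B3LYP-D3/TZVP in the gas phase (between the molecules of the two sides, each as the data set optimised it on its own) for the amino member, 40.9 kcal/mol, is higher than that for the methyl member, 39.7 kcal/mol.

Does the charge on O9 go along with the barrier here? In this pair the lower barrier in electronic energy at B3LYP-D3/TZVP in the gas phase goes with the more negative charge on O9 at the transition state.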